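Question: which bonds change in `C[Si](C)(C)O[C@H:7]1[C:6](C)=[CH:2][C:5]1=O>>C[Si](C)(C)O/[CH:7]=[C:6](/C)[CH:2]=[C:5]=O`, and what barrier does this step have?

On C7 sit one hydrogen and a trimethylsilyloxy group, bound through its oxygen. On the neighbouring C6 sits a methyl group, C2 carries one hydrogen, and C5 carries the carbonyl oxygen. The step drawn here, read from left to right, is an electrocyclic ring opening of a cyclobutenone to a vinylketene.

The reactant is a four-membered ring with one carbon-carbon double bond and one ketone in it. The ring atoms run C7, C6, C2, C5 and back to C7. The double bond of the ring is C2-C6, and the carbonyl carbon C5 is joined to C2 on one side and to C7 on the other. C7 has a defined configuration as drawn.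

All four bonds that change lie within this ring. One bond breaks: C5-C7, the single bond between the carbonyl carbon and the carbon bearing the silyloxy oxygen, and the ring is open. No bond forms between atoms that were unbonded; the other three bonds join the same atoms on both sides of the arrow and change their order.

C5-C2 rises to a double bond. C5 now bears two double bonds, one to its oxygen and one to C2, which keeps its hydrogen: this is the ketene end of the chain. C6-C7 rises to a double bond, which leaves C7 with its hydrogen and the silyloxy group, and C6 with its methyl group. C7 is no longer a stereocentre; the new double bond has a drawn geometry of its own, with the oxygen on C7 trans to the methyl group on C6. C2-C6 drops to a single bond and links the two new double bonds.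

In this class one molecule passes through the saddle point; level, geometries and harmonic frequencies: B3LYP-D3(BJ)/def2-SVP; an ideal gas, 298.15 K, 1 atm; barriers count from the minimum at the reactant end of the path. From electronic to Gibbs free energy a barrier adds three changes: zero-point energy, thermal enthalpy, and entropy times minus the temperature. 35.8 kcal/mol in electronic energy, 33.6 kcal/mol in free energy: a correction of -2.2 kcal/mol. By itself the entropy term is -0.2 kcal/mol: on one molecule's way to the saddle point, translation and nearly all rotation stay as they were. 96 reactions of the class are counted: their median correction is -1.4 kcal/mol, and four of five run from -2.0 kcal/mol to -1.0 kcal/mol; here it lies under that range. For a further reaction of the class: its electronic barrier less 1.4 kcal/mol, margin 0.6 kcal/mol: enough in at least four of five counted reactions. Here: 35.8 kcal/mol less 1.4 kcal/mol leaves 34.4 kcal/mol, against 33.6 kcal/mol computed: 0.8 kcal/mol apart, outside the margin.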